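Can you take me through this step, from the molecules on each side onward?

Begin with the groups on the reacting atoms in `CC(C)(C)[C:5]#[N+:8][CH2-:6].C1CC1[C:9]#[CH:7]>>CC(C)(C)[C:5]1=[N:8][CH2:6][CH:7]=[C:9]1C1CC1`: a tert-butyl group sits on C5, a cyclopropyl group sits on C9, C6 is a methylene end with two hydrogens, and C7 holds one hydrogen.

As drawn, from left to right, this step is a 1,3-dipolar cycloaddition of a nitrile ylide to an alkyne.

On the left stand two separate molecules. One of them, `[CH2-:6][N+:8]#[C:5]C(C)(C)C`, is the nitrile ylide, with a formal plus charge on N8 and a formal minus charge on C6. The other, `[CH:7]#[C:9]C1CC1`, is the alkyne, and its triple bond lies between C9 and C7, at the end of the molecule.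

On the right stands one molecule, `CC(C)(C)C1=NCC=C1C1CC1`, with no formal charges. Its new ring has five members, four carbons and one nitrogen.

Two bonds form. C5-C9 is the new bond between the carbon bearing the tert-butyl group and the carbon bearing the cyclopropyl group. C6-C7 is the new bond between the methylene end and the alkyne carbon with its hydrogen. C9-C7 drops from a triple to a double bond. The triple bond between the tert-butyl carbon and N8 stands as a double bond in the product.

In this class two molecules become one; both reaction energies are taken between the separate, relaxed molecules of the two sides, the reactant side's energy being taken off the product side's; geometries, harmonic frequencies and energies are all computed at B3LYP-D3(BJ)/def2-SVP in the gas phase; free energies are for ideal gases at 298.15 K, each species at 1 atm. This step has an electronic reaction energy of -91.0 kcal/mol; in free energy it stands at -70.2 kcal/mol: a correction of +20.8 kcal/mol. By itself the entropy term is +16.6 kcal/mol: of two molecules' translation and rotation only one molecule's is left in the product; zero-point energy and thermal enthalpy make up the other +4.2 kcal/mol of the correction. For the 22,021 computed steps of whatever class in which two molecules become one, the largest with 28 non-hydrogen atoms, the correction has a median of +18.1 kcal/mol, and four in five lie between +16.1 kcal/mol and +19.7 kcal/mol; without a class to go by, the estimate is the electronic reaction energy plus 18.1 kcal/mol, give or take 2.0 kcal/mol. That margin comes from the classes counted, most of them cycloadditions, and does not hold for every class: many steps that join two molecules add only about 15 kcal/mol. Within the class, over 296 counted steps, the correction has its median at +19.5 kcal/mol; +18.7 kcal/mol to +20.5 kcal/mol holds four of five; the step told here stands over that range. The class's rule gives a further step's reaction energy in free energy as its electronic reaction energy plus 19.5 kcal/mol, give or take 1.0 kcal/mol (how far that range reaches from its median); both margins are on the correction between the two kinds of energy, neither on the level's own error. On this step the coarser rule gives -72.9 kcal/mol against -70.2 kcal/mol computed: 2.7 kcal/mol apart, outside the coarser rule's margin of 2.0 kcal/mol. With the class known, -91.0 kcal/mol plus 19.5 kcal/mol comes to -71.5 kcal/mol, which leaves 1.3 kcal/mol to the computed -70.2 kcal/mol, outside the class's margin of 1.0 kcal/mol; here the class's rule comes nearer.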